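`COC(=O)C[C:8]#[N+:9][S-:4].c1csc([C:5]#[CH:3])c1`

The bonds to make are C8-C3 and S4-C5, and you can read them off this reaction: `COC(=O)C[C:8]#[N+:9][S-:4].c1csc([C:5]#[CH:3])c1>>COC(=O)C[c:8]1[n:9][s:4][c:5](-c2cccs2)[cH:3]1`. Which bonds break outright? None: C8-N9 and C3-C5 both stay, as links of the new ring.

So what are you looking at on the left? One partner, `COC(=O)C[C:8]#[N+:9][S-:4]`, is a nitrile sulfide. Follow its reactive end along the chain C8, N9, S4: a triple bond joins C8 to N9, N9 bears a formal plus and S4 bears a formal minus. C8 carries a methylene group, and that methylene carries the methyl ester group. The other partner, `[CH:3]#[C:5]c1cccs1`, is a terminal alkyne. C3 carries the hydrogen. C5 carries a thiophene ring, attached at the carbon next to the ring sulfur.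

What meets what? The carbon end of the chain, C8, meets C3, the hydrogen-bearing end of the alkyne. The sulfur end, S4, meets C5, the end that bears the thiophene. Now walk round the product `COC(=O)C[c:8]1[cH:3][c:5](-c2cccs2)[s:4][n:9]1`: C8, N9, S4, C5, C3 and back to C8. Both new bonds form in the same step. Now count the new ring without the labels. It has five members, and its nitrogen and sulfur are bonded to each other. The drawn product bears no formal charge. Where do the groups end up? The methylene with its ester stands on C8, beside N9. The thiophene stands on C5, beside S4. C3 keeps its hydrogen and lies between C8 and C5.

How high is this step, then?

Energies are electronic, at B3LYP-D3(BJ)/def2-SVP; the barrier is counted from the complex of the two partners; each number in a solvent rests on single points at the gas-phase geometries and is set against the gas phase; 0.5 kcal/mol or less counts as about the same. The calculation gives this step a barrier of 16.2 kcal/mol in the gas phase. In the conductor-like model acetonitrile raises the barrier by 1.0 kcal/mol and toluene raises it by 0.6 kcal/mol. In SMD acetonitrile raises the barrier by 0.9 kcal/mol and toluene raises it by 0.5 kcal/mol: the second counts as about the same as in the gas phase. The conductor-like model and SMD lie within 0.5 kcal/mol of each other in the barrier, for each solvent. By charge is meant the IAO charge. The labelled atoms, as drawn, are C8, N9 and S4 of the chain and C5 and C3 of the alkyne; at them C8-C3 and S4-C5 form, while C8-N9 and C3-C5 go from triple bonds to bonds of the ring. Signs aside, the labelled atoms bear about as much charge at the transition state as at the reactant end of the path. Of every 100 steps computed alike whose labelled atoms bear about as much charge, signs aside, at the transition state, acetonitrile in the conductor-like model lowers the barrier in 46, leaves it about the same in 36 and raises it in 18: this step is one of the 18 with the higher barrier; in SMD acetonitrile raises this step's barrier.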